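`[BH3-:9][NH3+:8].CC(C)(C)C[CH:4]=[O:7]`

Two bonds have to be made and two broken: H8-O7 and H9-C4 form, H8-N8 and B9-H9 break, and C4-O7 drops to a single bond, in the reaction `[BH3-:9][NH3+:8].CC(C)(C)C[CH:4]=[O:7]>>[BH2:9][NH2:8].CC(C)(C)C[CH2:4][OH:7]`. Two molecules enter and two leave. One reactant is ammonia borane, `[BH3-][NH3+]`, labelled `[BH3-:9][NH3+:8]`. It consists of a boron atom joined to a nitrogen atom, drawn with a formal negative charge on B9 and a formal positive charge on N8. B9 carries three hydrogens, H9 among them, and N8 carries three hydrogens, H8 among them. Neither atom bears a carbon group. The other reactant is the aldehyde `CC(C)(C)CC=O`, labelled `CC(C)(C)C[CH:4]=[O:7]`. Its carbonyl carbon C4 bears one hydrogen and a methylene group, and the carbonyl oxygen O7 is bonded to C4 alone. The methylene group next to C4 carries a tert-butyl group, which stands one carbon away from the reacting carbon. One product is the primary alcohol `CC(C)(C)CCO`, labelled `CC(C)(C)C[CH2:4][OH:7]`. In it, C4 carries its original hydrogen, the former H9 and the methylene group, along with O7, and O7 is now a hydroxyl oxygen bearing the former H8. The methylene group stays on C4 and the tert-butyl group stays on the methylene group, so the carbon skeleton of the aldehyde passes into the alcohol intact. The second product is the aminoborane `BN`, labelled `[BH2:9][NH2:8]`. B9 and N8 stay joined to each other, each keeps its two remaining hydrogens, and neither atom is drawn with a formal charge.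

This reaction's class has a card, which rests on 43 reactions of our own computing; each is, as drawn, a transfer of two hydrogens from an amine borane to a carbonyl group, and has a path that joins its two ends; all of them pair ammonia borane or an amine borane with an aliphatic aldehyde. A barrier counts from the separated molecules; all energies are electronic, at ωB97M-V/def2-TZVP//B3LYP-D3(BJ)/def2-SVP in the gas phase. The card's median barrier is 2.9 kcal/mol, and eight of ten of its barriers lie between 0.8 kcal/mol and 5.4 kcal/mol. The card's test on itself: each member is left out in turn and given the median of the others; the mean absolute error is 1.8 kcal/mol, and 65% of the estimates lie within two kcal/mol. For this reaction the estimate, the median of the other members, is 2.9 kcal/mol. Computed for this reaction itself, the barrier is 4.4 kcal/mol. This barrier lies inside the span in which eight of ten of the card's barriers lie. The estimate came out 1.5 kcal/mol too low, a miss about as large as the card's mean error of 1.8 kcal/mol. At the saddle point, H8-O7: between 1.33 Å and 1.41 Å in eight of ten of the card's reactions, 1.38 Å by the card's estimate, 1.34 Å in the calculation; H9-C4: between 1.36 Å and 1.42 Å in eight of ten of the card's reactions, 1.39 Å by the card's estimate, 1.41 Å in the calculation; H8-N8: between 1.13 Å and 1.16 Å in eight of ten of the card's reactions, 1.14 Å by the card's estimate, 1.16 Å in the calculation; B9-H9: between 1.35 Å and 1.38 Å in eight of ten of the card's reactions, 1.37 Å by the card's estimate, 1.36 Å in the calculation. By how far its bonds have changed, this is an early transition state.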